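I begin where the forecaster began. It had the two structures, the bonds that change and the setting of the calculation. It had no number from the calculation. I read the same drawing now.

The reaction as drawn: `C[N:7]=[N+:9]=[N-:2].CC(C)C[C:5]#[CH:4]>>CC(C)C[c:5]1[n:7](C)[n:9][n:2][cH:4]1`

The step drawn here, read from left to right, is a 1,3-dipolar cycloaddition of an azide to an alkyne.

Partner A is `C[N:7]=[N+:9]=[N-:2]`, which bears N2, N7 and N9, and partner B is `[CH:4]#[C:5]CC(C)C`, which bears C4 and C5.

I go through the atoms one at a time. N7 carries the methyl group and is bonded to N9. N9 is bonded to N2. C5 carries the isobutyl group, and C4 carries the hydrogen. Two bonds must form: N7-C5 and N2-C4. The product has a ring of five atoms: C5, N7, N9, N2 and C4. The methyl group and the isobutyl group sit on neighbouring ring atoms.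

Now the forecaster's reasoning, in order. The forecaster reasoned that the azide would have to bend from its linear shape. It also reasoned that the alkyne would have to give up much of its triple-bond character. The forecaster argued that both demands would feed the barrier above the complex of the two partners. The forecaster thought that the adjacent methyl and isobutyl groups would add a mild penalty.

Then the lengths. The forecaster mistook N2 for the more nucleophilic end, which in an azide is the substituted nitrogen, here N7. It assumed that C4 would be the more accessible carbon. It expected N2-C4 to be the shorter forming bond at the transition state. It expected N7-C5 to be the longer one, with the two groups in its way.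

Last, the look of the transition state. The forecaster reasoned that both lengths would stay beyond those of the finished ring bonds. It reasoned that closing the ring would release a lot of energy. It concluded that the transition state would be early.

That is the forecast. I put it down and turn to the calculation.

I start with the shape of the path. The path runs in one stage. The saddle point carries a single imaginary frequency of 416i cm-1.

I take the lengths bond by bond, starting with N7-C5. The optimised structure has an N7-C5 distance of 2.23 Å at the transition state. The forecast of 2.40 Å for N7-C5 came out 0.17 Å too long.

Then N2-C4. Here the same structure has an N2-C4 distance of 2.14 Å. The forecast of 2.20 Å for N2-C4 came out 0.06 Å too long, which counts as a hit.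

I set the two side by side. N2-C4 at the transition state, 2.14 Å, is shorter than N7-C5, 2.23 Å. For the finished ring I note an N7-C5 distance of 1.36 Å at the product end of the path and an N2-C4 distance of 1.36 Å. The motion across the saddle point comes next. N7-C5 makes up 33% of the stretching of the two forming bonds in the imaginary mode, and N2-C4 makes up 67% of the stretching of the two forming bonds in the imaginary mode.

How far have the bonds come? Lengths leave that open, and I need bond orders. For these, bond orders are Wiberg bond orders in the IAO basis and charges are IAO charges, at B3LYP-D3(BJ)/def2-SVP.

I look inside the partners before anything else. The azide chain has a bond order of 1.47 for N7-N9 at the transition state and a bond order of 2.09 for N9-N2, and the alkyne has a bond order of 2.53 for C5-C4.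

Now the forming bonds. The bond order of N7-C5 at the transition state, 0.26, is smaller than that of N2-C4, 0.32. N7-C5 has made 20% of its change in bond order at the transition state, and N2-C4 has made 24% of its change in bond order. At the transition state, N2-C4 and N7-C5 are about equally far along, with a synchronicity of 0.93 at the transition state. On average the two forming bonds stand at 22% of their change in bond order at the transition state. The blind forecast that the transition state would be early holds: the saddle point is early.

Does charge move between the partners? Partner A has taken up 0.03 e of charge at the transition state, and partner B has given up 0.03 e of charge at the transition state. The frontier orbitals are the natural companion to that question. The gap from the HOMO of partner B to the LUMO of partner A at B3LYP-D3(BJ)/def2-SVP, 6.5 eV, is smaller than the gap from the HOMO of partner A to the LUMO of partner B at B3LYP-D3(BJ)/def2-SVP, 8.1 eV.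

Only the energies remain. The level is PBE0-D3(BJ)/def2-TZVP//B3LYP-D3(BJ)/def2-SVP in the gas phase, the energies are given in electronic energy and a barrier is counted from the complex of the two partners, unless something else is named.

I take the whole path first. From end to end the calculation gives a reaction energy of -73.6 kcal/mol in electronic energy between the minima at the two ends of the path at PBE0-D3(BJ)/def2-TZVP//B3LYP-D3(BJ)/def2-SVP in the gas phase.

Next I split the cost of reaching the saddle point between the partners. The electronic distortion energy of partner A at B3LYP-D3(BJ)/def2-SVP in the gas phase, 18.7 kcal/mol, is larger than that of partner B, 7.7 kcal/mol. The 18.7 kcal/mol of electronic energy to distort partner A, the 7.7 kcal/mol of electronic energy to distort partner B and the electronic interaction energy of -11.9 kcal/mol between them add up to the barrier of 14.5 kcal/mol in electronic energy above the separated molecules at B3LYP-D3(BJ)/def2-SVP in the gas phase.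

One number remains on my list. The climb from the complex is a barrier that comes to 21.3 kcal/mol in electronic energy above the complex of the two partners at PBE0-D3(BJ)/def2-TZVP//B3LYP-D3(BJ)/def2-SVP in the gas phase. The blind forecast of 28.0 kcal/mol for the barrier in electronic energy above the complex of the two partners at PBE0-D3(BJ)/def2-TZVP//B3LYP-D3(BJ)/def2-SVP in the gas phase came out 6.7 kcal/mol too high. With the geometries unchanged, a better level, ωB97M-V/def2-TZVP, gives this step a barrier of 24.2 kcal/mol above the complex of the two partners and a reaction energy of -70.5 kcal/mol.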